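`CC(=O)[CH:3]=[N+:6]=[N-:5].C[C:7]([N+](=O)[O-])=[CH2:8]`

Student: If I quote a barrier for this cycloaddition, how far does the number depend on the level I name with it?

Tutor: Start with the bonds. Two new bonds are needed: C3-C7 forms, and N5-C8 forms. Read them off the labelled reaction, `CC(=O)[CH:3]=[N+:6]=[N-:5].C[C:7]([N+](=O)[O-])=[CH2:8]>>CC(=O)[C@H:3]1[N:6]=[N:5][CH2:8][C@@:7]1(C)[N+](=O)[O-]`. In `CC(=O)[CH:3]=[N+:6]=[N-:5]`, C3 is the carbon that carries the acetyl group and N5 is the terminal nitrogen with the negative formal charge; N6 lies between them. In `C[C:7]([N+](=O)[O-])=[CH2:8]`, C7 carries the methyl and the nitro group, and C8 is the methylene end. C3-N6 drops to a single bond, and C7-C8 drops to a single bond as well. The product `CC(=O)[C@H]1N=NC[C@@]1(C)[N+](=O)[O-]` is a ring of five members, with the acetyl group on one ring carbon and the methyl and nitro groups on its neighbour.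

At the saddle point the reacting atoms C3, N6, N5, C8 and C7 form a ring of five atoms, and the acetyl carbonyl group is s-trans to the C3-N6 bond. The saddle point and the minima on both sides were optimised once; every other level is a single point on those structures. Before any energy, the convention: the level is B3LYP-D3(BJ)/def2-SVP in the gas phase and the energies are given in electronic energy, unless something else is named; a barrier is counted from the separated molecules.

What is open, then? What does leaving out the dispersion term do to the barrier? What does exchanging the basis set do? What does the other functional with the triple-zeta basis do?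

Take the shifts one level at a time. On the dispersion term, at B3LYP-D3(BJ)/def2-SVP, in electronic energy, the D3(BJ) dispersion term lowers the barrier, counted from the separated molecules, by 9.2 kcal/mol. Next, the level that has neither that term nor the same basis set: set against B3LYP-D3(BJ)/def2-SVP, B3LYP/6-31G(d)//B3LYP-D3(BJ)/def2-SVP raises the barrier, counted from the separated molecules, by 8.1 kcal/mol, both in electronic energy in the gas phase. With the dispersion term kept, set against B3LYP-D3(BJ)/def2-SVP, B3LYP-D3(BJ)/6-31G(d)//B3LYP-D3(BJ)/def2-SVP lowers the barrier, counted from the separated molecules, by 1.1 kcal/mol, both in electronic energy in the gas phase. For the remaining level, set against B3LYP-D3(BJ)/def2-SVP, PBE0-D3(BJ)/def2-TZVP//B3LYP-D3(BJ)/def2-SVP raises the barrier, counted from the separated molecules, by 2.8 kcal/mol, both in electronic energy in the gas phase.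

Now the heights themselves, which are what you will quote, each beside the name of its level: with the saddle point and the minima on both sides kept as optimised at B3LYP-D3(BJ)/def2-SVP, the barrier in electronic energy above the separated molecules in the gas phase comes to 13.2 kcal/mol at B3LYP-D3(BJ)/def2-SVP, 21.3 kcal/mol at B3LYP/6-31G(d), 22.3 kcal/mol at B3LYP/def2-SVP, 12.1 kcal/mol at B3LYP-D3(BJ)/6-31G(d) and 15.9 kcal/mol at PBE0-D3(BJ)/def2-TZVP.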